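Start from the drawing, and from the groups that sit on the reacting atoms: `[H]/N=[CH:8]/[O:2][C:7](=C)C>>C=[CH:7]C.N=[C:8]=[O:2]`. The bonds that change in this step: a carbon-hydrogen bond forms, a carbon-hydrogen bond breaks, a carbon-oxygen bond breaks and a carbon-oxygen single bond becomes a double bond; the members of its class, steps that start from one molecule, drawn from two public data sets and recomputed here, share this pattern. In the steps of one class the same bonds change and the same ones share an atom; the members have at most 9 non-hydrogen atoms.

What sits on C8? The left side shows one molecule, and in it C8 carries H8, a double bond to a nitrogen that bears its own hydrogen, and a single bond to O2. What sits on C7? It is the other neighbour of O2, and it also carries a methyl group and a double bond to a methylene end. Does any atom carry a formal charge as drawn? None does. Which bonds change between the named atoms? C8-H8 breaks and C7-H8 forms, so H8 passes from one carbon to the other. In the same step C7-O2 breaks, and C8-O2 rises to a double bond. At the saddle point, C7, O2, C8 and H8 form a ring of four atoms. What is new on the right? There are two molecules: propene, in which C7 bears the former H8 in place of O2, and isocyanic acid, in which C8 bears a double bond to O2 beside its double bond to nitrogen.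

B3LYP-D3(BJ)/def2-SVP, gas phase, for energies, geometries and harmonic frequencies alike; in this class one molecule passes through the saddle point, and both barriers count from the minimum at the reactant end of the path. At absolute zero the vibrations still hold energy, the zero-point energy; its change up to the saddle point corrects the electronic barrier. This step has an electronic barrier of 81.6 kcal/mol; with zero-point energy it stands at 76.6 kcal/mol: a correction of -5.0 kcal/mol. 63 steps counted for the class: a median correction of -4.3 kcal/mol, four in five between -5.5 kcal/mol and -3.4 kcal/mol; this step's correction lies inside that range. To estimate a further step of this class, take 4.3 kcal/mol off its electronic barrier and expect to be within 1.2 kcal/mol, as for at least four in five counted steps. Tried on this step: 81.6 kcal/mol with 4.3 kcal/mol taken off comes to 77.3 kcal/mol; the calculation gives 76.6 kcal/mol: 0.7 kcal/mol off, inside the margin.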